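`O=[S@:8]1[O:7][CH2:2][CH:6]=[CH:1][C@@H:9]1c1ccccn1>>O=[S:8]=[O:7].c1ccc(/[CH:9]=[CH:1]/[CH:6]=[CH2:2])nc1`

`COC[C@@H:9]1[CH:1]=[CH:6][CH2:2][O:7][S@:8]1=O>>COC/[CH:9]=[CH:1]/[CH:6]=[CH2:2].O=[S:8]=[O:7]`

Taken from left to right as drawn, each of the two reactions is a retro-hetero-Diels-Alder loss of sulfur dioxide from a sultine to a diene.

Same in both: a six-membered ring of S8, O7, C2, C6, C1 and C9, with a double bond between C1 and C6 and a second oxygen on S8 outside the ring. The reaction drawn at the top is the 2-pyridyl member, the other one the methoxymethyl member. Each left-hand side is one molecule, the sultine. Each right-hand side is two molecules: sulfur dioxide and an open-chain diene with the carbon sequence C9, C1, C6, C2.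

Bond changes, once for both: C9-S8 breaks and C2-O7 breaks, so the ring is open at two places, and S8, O7 and the other oxygen make up the sulfur dioxide. C9-C1 rises to a double bond, C6-C2 rises to a double bond, and O7-S8 rises to a double bond. C1-C6 drops to a single bond.

The changed group is the one on C9. In the 2-pyridyl member it is a pyridine ring, joined through the ring carbon adjacent to the ring nitrogen. In the methoxymethyl member it is a methylene carbon carrying a methoxy group. On the left-hand side the group sits directly on C9, an atom whose bonds change, bonded there to S8 and C1 as well. On the right-hand side it sits on the same atom, now the diene end opposite C2.

Reactants and products keep the structures optimised at B3LYP-D3(BJ)/def2-SVP, where their harmonic frequencies are computed as well; the reaction energies compared come from the single level B3LYP-D3(BJ)/def2-SVP, for the gas phase; both reaction energies are defined alike: the difference between the separate, relaxed molecules of the two sides, with the left-hand side subtracted; lower means further towards the negative; at 1.0 kcal/mol or less apart, two reaction energies are too close to call; free energy is meant at 298.15 K, with each molecule as an ideal gas at 1 atm; where one molecule becomes two, vibration is traded for the free motion of a further molecule, and the entropy so gained puts the reaction energy in free energy below the electronic one.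

For the reaction energy in electronic energy the calculation returns 10.7 kcal/mol for the 2-pyridyl member and 15.2 kcal/mol for the methoxymethyl member; the difference comes to 4.5 kcal/mol, and the lower value belongs to the 2-pyridyl member.

The 2-pyridyl member has a reaction energy of -5.4 kcal/mol in free energy, the methoxymethyl member one of -1.7 kcal/mol; the two differ by 3.7 kcal/mol, with the 2-pyridyl member the lower.

The difference, the methoxymethyl member's reaction energy less the 2-pyridyl member's, is itself a reaction energy: that of a formal exchange, the methoxymethyl member's reaction run forwards and the 2-pyridyl member's run backwards.

Between electronic energy and free energy the shifts in reaction energy are -16.1 kcal/mol for the 2-pyridyl member, -16.9 kcal/mol for the methoxymethyl member: the difference goes from +4.5 kcal/mol to +3.7 kcal/mol, a change of 0.8 kcal/mol.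

From 266 reactions of this class 306 pairs were formed and counted: 0.4 kcal/mol is the median size of a difference's change, 16.2 kcal/mol that of a reaction energy's shift; in eight pairs out of ten the change is 0.7 kcal/mol or less; a lower member can be named in electronic energy in 159 pairs: in free energy the same member is lower in 138, the other in none, and the call is too close in 21; this pair was itself counted for the class.

If a pair is a new one of this class, take the difference as it stands in electronic energy and use that value in free energy: eight pairs out of ten stay within 0.7 kcal/mol; in 138 of the 159 ranked pairs the lower member stays the same; for a single reaction energy the median shift is 16.2 kcal/mol: at least twice a difference's 0.4 kcal/mol; whether the harmonic treatment is right in itself, these counts do not say.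

This pair's own difference changes by 0.8 kcal/mol between the two settings, outside the rule's 0.7 kcal/mol; the ranking is the same both times: the 2-pyridyl member lies lower in electronic energy and in free energy.

How often such an estimate holds was counted on some computed cases of the class; for further cases it may hold less often.

The def2-SVP basis is too small for the bonds of oxidised sulfur. On the same geometries the more reliable ωB97M-V/def2-TZVP gives electronic reaction energies of +5.8 kcal/mol for the 2-pyridyl member and +8.7 kcal/mol for the methoxymethyl member.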